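Bonds to make and break in `C[S@@:4](=O)[O:1][CH2:7][C:2]#[C:3]c1ccco1>>C[S@@:4](=O)(=[O:1])[C:3](c1ccco1)=[C:2]=[CH2:7]`: C3-S4 forms, C7-O1 breaks. As drawn, from left to right, this step is a [2,3] rearrangement of a propargyl sulfinate to an allenyl sulfone.

Reactant first. S4 carries a methyl group, one oxo oxygen and O1, and it is a stereocentre as drawn. O1 links S4 to the methylene carbon C7, and C7 is bonded to the alkyne carbon C2. C3, the other alkyne carbon, bears a furan ring through the ring carbon next to the furan oxygen.

Product next: an allene running C3, C2, C7, with C7 as its methylene end. C3 holds S4 and the furan ring. S4 holds the methyl group, the oxo oxygen and O1, which is now a second oxo oxygen.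

In the drawing, C3-C2 goes from a triple bond to a double bond. C2-C7 rises to a double bond, and O1-S4 rises to a double bond. At the saddle point the reacting atoms O1, S4, C3, C2 and C7 form a ring of five atoms.

Barriers are heights above the reactant at its lowest located minimum; the structures are the gas-phase ones throughout, and a solvent model is laid on them in single-point calculations; every barrier here is an electronic energy at B3LYP-D3(BJ)/def2-SVP. This step's barrier is 36.3 kcal/mol in the gas phase and 34.7 kcal/mol in a conductor-like polarizable continuum model of acetonitrile; that makes a shift of -1.6 kcal/mol. Looking at all 79 counted steps of this class, the shifts centre on a median of -1.9 kcal/mol, with eight of ten inside -3.1 kcal/mol to -1.3 kcal/mol; this step, itself counted, lies within that span. Turning to a further step of this class, take 1.9 kcal/mol off the value in the gas phase, and the result estimates that step's barrier in the conductor-like model of acetonitrile; the margin that goes with the estimate is 1.2 kcal/mol, the farthest that the span runs from its median; the margin is as wide as the shift scatters in the class and says nothing of a model's accuracy; with 1.2 kcal/mol of margin on 1.9 kcal/mol, eight cases of ten share the sign of the shift, while its size runs from -3.1 kcal/mol to -1.3 kcal/mol. Taking this step as the case, 36.3 kcal/mol less 1.9 kcal/mol is 34.4 kcal/mol, beside 34.7 kcal/mol computed in the conductor-like model of acetonitrile, and that leaves 0.3 kcal/mol, inside the margin; had nothing been taken off, 1.6 kcal/mol would lie between the two.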